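`COc1cccc([C:8]#[N+:1][CH-:9][C:7](C(F)(F)F)=[CH2:4])c1`

C8-C4 is the one bond that has to form in `COc1cccc([C:8]#[N+:1][CH-:9][C:7](C(F)(F)F)=[CH2:4])c1>>COc1cccc([C:8]2=[N:1][CH:9]=[C:7](C(F)(F)F)[CH2:4]2)c1`. As drawn, from left to right, this step is a 1,5-electrocyclisation of a C-vinyl nitrile ylide. No bond is drawn as breaking. The other changes run along the chain: C7-C4 drops to a single bond, C9-C7 rises to a double bond, and C8-N1 is drawn triple on the left and double on the right. C9-N1 is drawn single on both sides. The product holds a five-membered ring.

Next, the groups. C8 bears the aryl ring with its methoxy group, C7 bears the trifluoromethyl group, and C4 is a methylene end. The formal negative charge is drawn on C9, the formal positive charge on N1.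

Open questions: how close are C8 and C4 at the transition state, how far has each bond moved there, which way does charge shift between the two joining carbons, and how high is the climb?

A note for later: the charges are IAO charges and the bond orders are of Wiberg's kind, in the IAO basis, at B3LYP-D3(BJ)/def2-SVP. The saddle point shows C8-C4 measuring 2.45 Å at the transition state, against C8-C4 measuring 1.52 Å at the product end of the path. The new bond stands at a bond order of 0.33 for C8-C4 at the transition state, and C8-C4 has made 25% of its change in bond order. What about the rest of the chain? The optimised structure has a bond order of 1.31 for C9-C7 and a bond order of 1.53 for C7-C4. Around the nitrogen it has a bond order of 1.89 for C8-N1 and a bond order of 1.39 for C9-N1.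

Now the charges at the two joining carbons. The calculation puts -0.03 e on C8 at the reactant end of the path and 0.05 e on C8 at the transition state. At the other end of the new bond, the computed values are -0.30 e on C4 at the reactant end of the path and -0.33 e on C4 at the transition state.

Where does the saddle point lie between the two ends? This is an early transition state. As for the shape of the path, the path has a single stage.

On to the energies: unless something else is named, barriers are counted from the minimum at the reactant end of the path and given in electronic energy, in the gas phase, at ωB97M-V/def2-TZVP//B3LYP-D3(BJ)/def2-SVP. How high is the climb? The calculation gives a barrier of 9.5 kcal/mol in electronic energy above the minimum at the reactant end of the path at ωB97M-V/def2-TZVP//B3LYP-D3(BJ)/def2-SVP in the gas phase. And where does the step end? The computed end point comes with a -52.2 kcal/mol reaction energy in electronic energy between the minima at the two ends of the path at ωB97M-V/def2-TZVP//B3LYP-D3(BJ)/def2-SVP in the gas phase.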